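`FC(F)(F)[C:7]1=[C:8](C(F)(F)F)[C@@H:1]2O[C@H:4]1[CH:2]=[CH:9]2>>FC(F)(F)[C:7]#[C:8]C(F)(F)F.o1[cH:1][cH:9][cH:2][cH:4]1`

`CC[C@@:1]12O[C@@H:4]([CH:2]=[CH:9]1)[C:7](C(F)(F)F)=[C:8]2C(F)(F)F>>CC[c:1]1o[cH:4][cH:2][cH:9]1.FC(F)(F)[C:7]#[C:8]C(F)(F)F`

The pair shown is made of two reactions of a single class: from left to right as drawn, a retro-Diels-Alder loss of an alkyne from a 7-oxanorbornadiene to a furan each time.

The single change between the two structures on the left is the group on C1: a hydrogen atom in the hydrogen member, an ethyl group in the ethyl member. The left-hand side of each reaction is one bridged bicyclic molecule. An oxygen bridge links C1 and C4, and those two carbons are also linked through the C9-C2 double bond and through the C7-C8 double bond, with one trifluoromethyl group on C7 and one on C8. The right-hand side is two separate molecules: a furan, whose five-membered ring holds the oxygen with C1, C9, C2 and C4, and the alkyne built on C7 and C8. The bond changes are the same in both members. C1-C8 breaks and C4-C7 breaks, and these two bonds are gone on the right. C1-C9 rises to a double bond, C2-C4 rises to a double bond, C7-C8 rises to a triple bond, and C9-C2 drops to a single bond. On the left-hand side the ethyl group stands on C1, an atom whose bonds change. C1 carries both C1-C8 and C1-C9. On the right-hand side the ethyl group stands on the same atom, now a furan ring carbon bonded to the oxygen. The alkyne is the same molecule in both members.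

One definition serves both members: right-hand side less left-hand side, taken between the separate, relaxed molecules of the two sides; the reaction energies compared are electronic ones, for the gas phase; a difference of 1.0 kcal/mol or less is too close to call; above that, the lower reaction energy is the more negative or less positive one; reactants and products keep the structures optimised at B3LYP-D3(BJ)/def2-SVP, at whichever level their energy is computed.

The hydrogen member's reaction energy at B3LYP-D3(BJ)/def2-SVP amounts to 23.4 kcal/mol, the ethyl member's to 25.5 kcal/mol: a difference of 2.1 kcal/mol, and the hydrogen member lies lower.

At B3LYP-D3(BJ)/def2-TZVP the reaction energy of the hydrogen member is 17.6 kcal/mol and that of the ethyl member 17.7 kcal/mol: a difference of 0.1 kcal/mol, too close to call.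

On paper, the ethyl member's reaction forwards and the hydrogen member's backwards add up to an exchange, whose energy is the ethyl member's reaction energy less the hydrogen member's.

The hydrogen member's reaction energy shifts by -5.8 kcal/mol between B3LYP-D3(BJ)/def2-SVP and B3LYP-D3(BJ)/def2-TZVP; the ethyl member's shifts by -7.8 kcal/mol: the difference goes from +2.1 kcal/mol to +0.1 kcal/mol, a change of 2.0 kcal/mol.

For 202 pairs from 157 reactions of the class, this change of level shifts a reaction energy by 4.6 kcal/mol and the difference within a pair by 0.3 kcal/mol, median sizes; in eight pairs out of ten the difference changes by at most 0.9 kcal/mol; a lower member can be named at B3LYP-D3(BJ)/def2-SVP in 108 pairs: at B3LYP-D3(BJ)/def2-TZVP the same member is lower in 97, the other in none, and the call is too close in 11; that count includes this pair.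

On a further pair from this class, take the difference at B3LYP-D3(BJ)/def2-TZVP to be its value at B3LYP-D3(BJ)/def2-SVP: within 0.9 kcal/mol of that value eight times out of ten; in 97 of the 108 ranked pairs the lower member stays the same; single reaction energies are shifted at least twice as much, 4.6 kcal/mol against 0.3 kcal/mol in the median; the 0.9 kcal/mol reflects how the differences scatter, not how accurate either level is.

Carried over unchanged, this pair's difference would be off by 2.0 kcal/mol, outside the 0.9 kcal/mol allowed; the ranking that can be given at B3LYP-D3(BJ)/def2-SVP, with the hydrogen member lower, is too close to call at B3LYP-D3(BJ)/def2-TZVP.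

How often such an estimate holds was counted on some computed cases of the class; for further cases it may hold less often.

The reaction energies are better taken from ωB97M-V/def2-TZVP, which on the same geometries gives +25.8 kcal/mol for the hydrogen member and +27.0 kcal/mol for the ethyl member. By those values the hydrogen member has the lower reaction energy.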